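The bonds that have to be made and broken are read from the labelled atoms of `COC(=O)[c:8]1c(=O)o[cH:5][cH:7][cH:3]1.CS[C:6](C)=[CH2:1]>>COC(=O)[C@:8]12C(=O)O[C@H:5]([CH:7]=[CH:3]1)[C@@:6](C)(SC)[CH2:1]2`. As drawn, from left to right, this step is a Diels-Alder reaction of a 2-pyrone with an alkene. Two bonds have to form, C8-C1 and C5-C6, and no bond breaks as drawn; the four remaining changes are changes of order among carbon-carbon bonds. The pyrone is a six-membered ring of five carbon atoms and one oxygen atom. Round the ring from that oxygen stand the lactone carbonyl carbon, C8, C3, C7 and C5, and C5 is bonded back to the oxygen. Drawn with localised double bonds, the ring holds C8-C3 and C7-C5 as its two carbon-carbon double bonds, with the single bond C3-C7 between them. C8 carries a methyl ester group and no hydrogen, and it is bonded to the lactone carbonyl carbon. C3, C7 and C5 each bear one hydrogen. The alkene has its double bond at C1-C6. C1 is a methylene end with two hydrogens, and C6 bears a methyl group, a methylthio group and no hydrogen. The labels pair the ends of the chain C8, C3, C7, C5 with the ends of the alkene: C8 with C1, and C5 with C6. The ester-bearing carbon is thereby joined to the methylene end, and the carbon next to the ring oxygen to the sulfur-bearing carbon. C1-C6 drops to a single bond. C8-C3 and C7-C5 each drop to a single bond, and C3-C7 rises to a double bond. The product is a bridged bicyclic lactone with a new six-membered carbocycle through C8, C1, C6, C5, C7 and C3; the lactone unit spans C8 and C5. C8 and C6 now each bear four carbon or sulfur substituents and no hydrogen, and C5 bears its hydrogen, the ring oxygen, C7 and C6. Counted from the separated molecules; in this class two molecules meet at the saddle point; all at B3LYP-D3(BJ)/def2-SVP, geometries and harmonic frequencies too, as ideal gases at 298.15 K and 1 atm each. The Gibbs free energy of activation is the electronic barrier plus the changes in zero-point energy and thermal enthalpy, plus the entropy term, which is minus the temperature times the change in entropy. In electronic energy 17.2 kcal/mol, in free energy 33.3 kcal/mol: this reaction's correction comes to +16.1 kcal/mol. By itself the entropy term is +15.4 kcal/mol: two molecules that moved freely are one unit at the saddle point, and that motion is now vibration. Four in five of 34 counted reactions of the class show a correction from +14.8 kcal/mol to +16.1 kcal/mol, median +15.5 kcal/mol; here it lies at the upper end of that range. Among these reactions a correction of +15.5 kcal/mol brought the electronic barrier to the one in free energy, within a margin of 0.7 kcal/mol, in at least four cases in five. Here: 32.7 kcal/mol by the sum, 33.3 kcal/mol by the calculation: 0.6 kcal/mol apart, inside the margin.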